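`FC(F)(F)[C:7]([CH:9]=[C:4]=[O:6])=[O:5].C1C[C:8](=[O:10])C1>>FC(F)(F)[C:7]1=[CH:9][C:4](=[O:6])[O:10][C:8]2(CCC2)[O:5]1`

`CC(=O)OC[C:7](=[O:5])[CH:9]=[C:4]=[O:6].C1C[C:8](=[O:10])C1>>CC(=O)OC[C:7]1=[CH:9][C:4](=[O:6])[O:10][C:8]2(CCC2)[O:5]1`

The two reactions shown share their class: either one, taken from left to right as drawn, is a [4+2] cycloaddition of an alpha-oxoketene with a carbonyl compound to a 1,3-dioxin-4-one.

Single change between the two structures: the group on C7. The trifluoromethyl member has a trifluoromethyl group there; the acetoxymethyl member has an acetoxymethyl group, joined to C7 through its methylene carbon, with the ester oxygen on that carbon.

Left-hand side, for both members: two separate molecules. One is cyclobutanone, with its carbonyl bond C8-O10. The other is the alpha-oxoketene: C7 carries the ketone oxygen O5 and is joined through C9 to the ketene carbon C4, which bears O6.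

Right-hand side: one molecule, whose dioxinone ring shares one carbon with a cyclobutane ring. The shared carbon is C8. Going round the dioxinone ring, the atoms run C7, C9, C4, O10, C8, O5.

Bonds, same for both members: O5-C8 forms, and C4-O10 forms. No pair of atoms bonded on the left stands unbonded on the right. O5-C7 drops to a single bond, C9-C4 drops to a single bond, C8-O10 drops to a single bond, and C7-C9 rises to a double bond.

Position of the group: on C7 on both sides, so directly on an atom whose bonds change. On the left, C7 is the ketone carbon; on the right, it is a ring carbon. Its neighbours O5 and C9 are the same on both sides, and C4 stands beyond C9.

Neither the kind of energy nor the medium changes: each number is an electronic reaction energy in the gas phase; lower means more negative or less positive, and a lower member is named only where the two differ by more than 1.0 kcal/mol; either member's reaction energy is a difference between the separate, relaxed molecules of the two sides: right-hand side less left-hand side; at neither level is a structure relaxed again: reactants and products stand as optimised at B3LYP-D3(BJ)/def2-SVP.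

For the reaction energy at B3LYP/def2-SVP the calculation returns -23.6 kcal/mol for the trifluoromethyl member and -21.3 kcal/mol for the acetoxymethyl member; the trifluoromethyl member's reaction energy is the lower of the two, by 2.3 kcal/mol.

At B3LYP-D3(BJ)/def2-SVP, -29.9 kcal/mol is computed as the reaction energy of the trifluoromethyl member, -28.4 kcal/mol as that of the acetoxymethyl member; the difference comes to 1.5 kcal/mol, and the lower value belongs to the trifluoromethyl member.

Subtracting the trifluoromethyl member's reaction energy from the acetoxymethyl member's gives the energy of a formal exchange: the acetoxymethyl member's reaction forwards, the trifluoromethyl member's backwards.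

Between B3LYP/def2-SVP and B3LYP-D3(BJ)/def2-SVP the shifts in reaction energy are -6.3 kcal/mol for the trifluoromethyl member, -7.1 kcal/mol for the acetoxymethyl member; that takes the difference from +2.3 kcal/mol to +1.5 kcal/mol: a change of 0.8 kcal/mol.

In this class, where 824 pairs of 468 reactions are counted, by size, reaction energies shift by 5.6 kcal/mol in the median and differences change by 0.5 kcal/mol; eight in ten differences change by no more than 1.1 kcal/mol; 568 pairs can be ranked at B3LYP/def2-SVP, and at B3LYP-D3(BJ)/def2-SVP the ranking is unchanged in 499, reversed in 1 and lost, as too close, in 68; this pair was itself counted.

Looking ahead to the next pair of this class, estimate the difference at B3LYP-D3(BJ)/def2-SVP by the one at B3LYP/def2-SVP; eight times out of ten the two lie within 1.1 kcal/mol; in 499 of the 568 ranked pairs the lower member stays the same; the 0.5 kcal/mol of a difference compares with 5.6 kcal/mol for a reaction energy on its own: at least double; the counts compare one setting with the other and give no verdict on either level.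

Held against that rule, this pair's difference changes by 0.8 kcal/mol, within the rule's 1.1 kcal/mol; and the trifluoromethyl member keeps the lower reaction energy from B3LYP/def2-SVP to B3LYP-D3(BJ)/def2-SVP.

How often such an estimate holds was counted on some computed cases of the class; for further cases it may hold less often.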